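In `C=C(C)[N@@H+:9]([O-:3])[CH3:2]>>C=C(C)[NH:9][O:3][CH3:2]`, C2-O3 forms and C2-N9 breaks in the same step. The steps classed with this one are steps that start from one molecule, taken from a public data set and computed anew; they share one pattern of bonds with it: a carbon-oxygen bond forms and a carbon-nitrogen bond breaks. In the steps of one class the same bonds change and the same ones share an atom; the members have at most 10 non-hydrogen atoms.

The reactant is an amine oxide in which the nitrogen N9 carries four different substituents: a hydrogen, the oxygen O3, the methyl carbon C2 and an isopropenyl group, attached through the inner carbon of its alkene. As drawn, N9 bears a formal positive charge and O3 a formal negative charge, which leaves the molecule neutral overall. O3 has N9 as its one neighbour, and C2, with its three hydrogens, has N9 as its one neighbour among the non-hydrogen atoms. C2 and O3 thereby stand one bond from N9 on either side, and the new bond has to join two atoms that share N9 as a common neighbour. The isopropenyl group ends in a methylene carbon and carries a second methyl group on its inner carbon, a methyl group distinct from the one at C2. In the product, C2-O3 is the new bond: O3 now bears the methyl group, N9 bears the hydrogen and the isopropenyl group beside O3, and both atoms are formally neutral.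

In this class one molecule passes through the saddle point; level, geometries and harmonic frequencies: B3LYP-D3(BJ)/def2-SVP, gas phase; both barriers count from the minimum at the reactant end of the path. No vibration is ever at rest; what all of them keep at absolute zero is the zero-point energy, and its change enters the barrier. In electronic energy the barrier is 53.7 kcal/mol, with zero-point energy 51.6 kcal/mol: this step's correction comes to -2.1 kcal/mol. 137 steps counted for the class: a median correction of -2.1 kcal/mol, four in five between -2.7 kcal/mol and -0.9 kcal/mol; this step's correction lies inside that range. To estimate a further step of this class, take 2.1 kcal/mol off its electronic barrier and expect to be within 1.2 kcal/mol, as for at least four in five counted steps. 53.7 kcal/mol less 2.1 kcal/mol leaves 51.6 kcal/mol; computed: 51.6 kcal/mol; the gap, 0.0 kcal/mol, lies inside the margin.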